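The question is how high the barrier of this step stands and on which choices that number depends. In `CC[C:1](C)=[N+:5]=[N-:2].FC(F)(F)C[C:8]#[CH:6]>>CC[C@:1]1(C)[N:5]=[N:2][C:8](CC(F)(F)F)=[CH:6]1`, C1 of the diazo compound carries a methyl and an ethyl group, C6 is the alkyne end with its hydrogen, and C8 carries a methylene with the trifluoromethyl group on it. The bonds C1-C6 and N2-C8 form, C1-N5 drops to a single bond and C6-C8 drops to a double bond, so a ring of five atoms closes in the product. The step drawn here, read from left to right, is a 1,3-dipolar cycloaddition of a diazo compound to an alkyne.

The forecaster judged the alkyne a poor partner because it carried no conjugating acceptor. The forecaster reasoned that the trifluoromethyl group would help the attack of the dipole carbon only weakly because it stood one methylene away from C8. Bending both partners into the ring geometry should cost distortion energy. The forecaster expected from this a barrier above that of activated alkynes. For the reaction energy, the forecaster reasoned that trading two pi bonds for two sigma bonds should be strongly favourable. It thought that the product would gain no special stabilization and that its quaternary carbon would temper the release slightly.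

For the figures that come now, unless the sentence names something else, read every energy as electronic energy at ωB97M-V/def2-TZVP on geometries from B3LYP-D3(BJ)/def2-SVP in the gas phase and every barrier as measured from the separated molecules. The calculation arrives at a 10.3 kcal/mol barrier at ωB97M-V/def2-TZVP//B3LYP-D3(BJ)/def2-SVP in the gas phase, in electronic energy, above the separated molecules. The blind forecast of 23.0 kcal/mol for the barrier in electronic energy above the separated molecules at ωB97M-V/def2-TZVP//B3LYP-D3(BJ)/def2-SVP in the gas phase lies 12.7 kcal/mol over the calculated value.

The number depends first on its zero. The minimum at the reactant end of the path offers a second starting point, with a 13.8 kcal/mol barrier at ωB97M-V/def2-TZVP//B3LYP-D3(BJ)/def2-SVP in the gas phase, in electronic energy, above the complex of the two partners. Counted from the complex of the two partners the barrier in electronic energy at B3LYP-D3(BJ)/def2-SVP in the gas phase is 4.8 kcal/mol higher than counted from the separated molecules. The depth of the complex is no sharp number here: in a double-zeta basis close partners borrow each other's basis functions, and that lowers both the complex and the transition state by a few kcal/mol against the separated molecules.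

Next comes the level of theory, on unchanged geometries. On the geometries optimised at B3LYP-D3(BJ)/def2-SVP, the saddle point's and those of the minima on both sides, the barrier in electronic energy above the separated molecules in the gas phase comes to 7.4 kcal/mol at B3LYP-D3(BJ)/def2-SVP, 6.3 kcal/mol at B3LYP-D3(BJ)/6-31G(d), 9.2 kcal/mol at M06-2X/6-31G(d), 11.9 kcal/mol at M06-2X/def2-TZVP and 10.3 kcal/mol at ωB97M-V/def2-TZVP. Taking the changes one at a time, in electronic energy in the gas phase, the change from B3LYP-D3(BJ)/def2-SVP to B3LYP-D3(BJ)/6-31G(d)//B3LYP-D3(BJ)/def2-SVP lowers the barrier, counted from the separated molecules, by 1.1 kcal/mol. Next, in electronic energy in the gas phase, the change from B3LYP-D3(BJ)/def2-SVP to M06-2X/6-31G(d)//B3LYP-D3(BJ)/def2-SVP raises the barrier, counted from the separated molecules, by 1.8 kcal/mol. The third change reads alike in form: in electronic energy in the gas phase, the change from B3LYP-D3(BJ)/def2-SVP to M06-2X/def2-TZVP//B3LYP-D3(BJ)/def2-SVP raises the barrier, counted from the separated molecules, by 4.5 kcal/mol.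

One more kind of change remains. Here at B3LYP-D3(BJ)/def2-SVP, in electronic energy, a conductor-like polarizable continuum model of acetonitrile in place of the gas phase raises the barrier, counted from the separated molecules, by 1.3 kcal/mol. For the second solvent, at B3LYP-D3(BJ)/def2-SVP, in electronic energy, a conductor-like polarizable continuum model of toluene in place of the gas phase moves the barrier, counted from the separated molecules, by 0.7 kcal/mol: the two values count as about the same. With a second model of that solvent, at B3LYP-D3(BJ)/def2-SVP, in electronic energy, the SMD (solvation model based on density) continuum model of toluene in place of the gas phase moves the barrier, counted from the separated molecules, by 0.7 kcal/mol: the two values count as about the same.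

Where the step leads remains. The path closes with a -57.6 kcal/mol reaction energy at ωB97M-V/def2-TZVP//B3LYP-D3(BJ)/def2-SVP in the gas phase, in electronic energy, between the minima at the two ends of the path. The calculation adds a -53.2 kcal/mol reaction energy at B3LYP-D3(BJ)/def2-SVP in the gas phase, in electronic energy, between the minima at the two ends of the path. The same step shows a -62.0 kcal/mol reaction energy at ωB97M-V/def2-TZVP//B3LYP-D3(BJ)/def2-SVP in the gas phase, in electronic energy, between the separate, relaxed molecules of the two sides. The blind forecast of -50.0 kcal/mol for the reaction energy in electronic energy between the separate, relaxed molecules of the two sides at ωB97M-V/def2-TZVP//B3LYP-D3(BJ)/def2-SVP in the gas phase lies 12.0 kcal/mol over the calculated value.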